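Two bonds have to be made in `CC[N+:4](=[CH2:5])[O-:7].CC(C)/[CH:9]=[CH:6]\C>>CC[N:4]1[CH2:5][C@@H:9](C(C)C)[C@@H:6](C)[O:7]1`: C5-C9 and O7-C6. The drawing shows none broken outright. C5-N4 drops to a single bond, and C9-C6 drops to a single bond, while the formal charges on N4 and O7 are gone from the right-hand side. As drawn, from left to right, this step is a 1,3-dipolar cycloaddition of a nitrone to an alkene.

The product is a ring of five atoms, N4, C5, C9, C6 and O7, with the ethyl group on N4, the isopropyl group on C9 and the methyl group on C6. The transition state is exo, and its reacting atoms form a ring of five atoms. This saddle point and the minima on both sides were optimised at B3LYP-D3(BJ)/def2-SVP; every other level in this discussion is a single point on those geometries. Two questions stay open. How high is the barrier at the level of the optimisation, and what does each further level give for it? The discussion concerns this one saddle point and ranks none of the levels.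

Unless something else is named, barriers are counted from the separated molecules and given in electronic energy, in the gas phase, at B3LYP-D3(BJ)/def2-SVP. For the level of the optimisation, the calculation finds a barrier of 9.1 kcal/mol above the separated molecules, in electronic energy at B3LYP-D3(BJ)/def2-SVP in the gas phase. The step as a whole comes out with a reaction energy of -30.2 kcal/mol between the separate, relaxed molecules of the two sides, in electronic energy at B3LYP-D3(BJ)/def2-SVP in the gas phase.

The next level keeps the basis set and exchanges the functional. Single points there yield a barrier of 8.2 kcal/mol above the separated molecules, in electronic energy at PBE0-D3(BJ)/def2-SVP//B3LYP-D3(BJ)/def2-SVP in the gas phase. Beside that barrier stands a reaction energy of -37.1 kcal/mol between the separate, relaxed molecules of the two sides, in electronic energy at PBE0-D3(BJ)/def2-SVP//B3LYP-D3(BJ)/def2-SVP in the gas phase. What is the shift? In electronic energy in the gas phase, the change from B3LYP-D3(BJ)/def2-SVP to PBE0-D3(BJ)/def2-SVP//B3LYP-D3(BJ)/def2-SVP moves the barrier, counted from the separated molecules, by 0.9 kcal/mol: the two values count as about the same.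

A third functional comes next, with the basis set still in place. Its single points yield a barrier of 11.4 kcal/mol above the separated molecules, in electronic energy at ωB97X-D/def2-SVP//B3LYP-D3(BJ)/def2-SVP in the gas phase. For the whole step there is a reaction energy of -37.2 kcal/mol between the separate, relaxed molecules of the two sides, in electronic energy at ωB97X-D/def2-SVP//B3LYP-D3(BJ)/def2-SVP in the gas phase. And the shift here? In electronic energy in the gas phase, the change from B3LYP-D3(BJ)/def2-SVP to ωB97X-D/def2-SVP//B3LYP-D3(BJ)/def2-SVP raises the barrier, counted from the separated molecules, by 2.3 kcal/mol.

One exchange remains: this third functional stays, and the basis set is replaced. The single points now yield a barrier of 13.8 kcal/mol above the separated molecules, in electronic energy at ωB97X-D/6-311+G(d,p)//B3LYP-D3(BJ)/def2-SVP in the gas phase. For the whole step the calculation has a reaction energy of -32.8 kcal/mol between the separate, relaxed molecules of the two sides, in electronic energy at ωB97X-D/6-311+G(d,p)//B3LYP-D3(BJ)/def2-SVP in the gas phase. What separates this value from the barrier at the level of the optimisation? In electronic energy in the gas phase, the change from B3LYP-D3(BJ)/def2-SVP to ωB97X-D/6-311+G(d,p)//B3LYP-D3(BJ)/def2-SVP raises the barrier, counted from the separated molecules, by 4.7 kcal/mol.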